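Take the bonds that have to be made and broken in this reaction: `O=[S:2]1(=O)[CH2:4][CH:9]=[CH:7][C@@H:5]1c1ccccc1F>>O=[S:2]=O.Fc1ccccc1/[CH:5]=[CH:7]/[CH:9]=[CH2:4]`. C4-S2 breaks and C5-S2 breaks. C4-C9 rises to a double bond, C7-C5 rises to a double bond, and C9-C7 drops to a single bond. So you have two bonds that break, no connection between atoms that was absent in the reactant, and three carbon-carbon bonds that change their order.

Now read the reactant with me. What does the ring contain? It is a five-membered ring of one sulfur and four carbons: walk round it from S2 and you meet C4, C9, C7 and C5, and then S2 again. S2 carries two oxygens, each drawn with a double bond, and both stay on it. Which carbon bears what? C4 is a methylene carbon with two hydrogens. C9 and C7 carry one hydrogen each and share the ring's double bond. C5 carries one hydrogen and the ortho-fluorophenyl group, and it is a stereocentre as drawn.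

What leaves? S2 departs with its two oxygens as sulfur dioxide. What stays? An open chain of four carbons, C4, C9, C7 and C5 in that sequence. The one double bond in the middle of the chain gives way to two double bonds at its ends, and the product is a diene. C4 is now a terminal methylene carbon, and C5 is no longer a stereocentre. Across C7-C5 the fluorophenyl group and the rest of the chain are drawn trans.

How high is the barrier on the way from the ring to these two products?

Each number in a solvent rests on single points at the gas-phase geometries, in electronic energy at B3LYP-D3(BJ)/def2-SVP, and is set against the gas phase; the barrier is counted from the minimum at the reactant end of the path; up to 0.5 kcal/mol counts as about the same. The calculation gives this extrusion of sulfur dioxide a barrier of 15.4 kcal/mol in the gas phase. The saddle point joins the ring at one end of the path to the diene and sulfur dioxide at the other. In acetonitrile the conductor-like model raises the barrier by 1.1 kcal/mol and SMD raises it by 0.9 kcal/mol. In toluene the conductor-like model raises the barrier by 0.6 kcal/mol and SMD raises it by 0.3 kcal/mol: the second counts as about the same as in the gas phase. Between the two solvents in the conductor-like model the barrier differs by 0.5 kcal/mol, which counts as about the same. The fluorine stands on the aryl carbon next to the one bonded to C5. The charges are IAO charges. The labelled atoms are S2, C4, C9, C7 and C5, the ring atoms of the reactant as drawn, and at them C4-S2 and C5-S2 break, C4-C9 and C7-C5 rise to double bonds, and C9-C7 drops to a single bond. Signs aside, the labelled atoms bear 0.59 e less charge at the transition state than at the reactant end of the path. Take 100 steps computed alike whose labelled atoms bear over 0.10 e less charge, signs aside, at the transition state: acetonitrile in the conductor-like model lowers the barrier in 31 of them, leaves it about the same in 37 and raises it in 32; this step is among the 32 with the higher barrier; in SMD acetonitrile raises this step's barrier. B3LYP-D3(BJ)/def2-SVP puts this step's gas-phase barrier too low: on the same geometries ωB97M-V/def2-TZVP gives 29.0 kcal/mol.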